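Start with what hangs where in `CCC(=O)/[CH:9]=[CH:7]/[O:6][CH2:2][CH:3]=[CH2:4]`. C9 carries the propanoyl group, with its ketone carbonyl bonded straight to C9. C9 is double-bonded to C7, and C7 holds O6. O6 is bonded to C2, a methylene. From C2 the chain runs to C3, and C3 is double-bonded to the terminal methylene C4. The allyl part has no substituent at all. Read as a chain, the reacting atoms are C9, C7, O6, C2, C3 and C4, and the two ends of that chain are the atoms that join.

Now the whole change, `CCC(=O)/[CH:9]=[CH:7]/[O:6][CH2:2][CH:3]=[CH2:4]>>CCC(=O)[C@H:9]([CH2:4][CH:3]=[CH2:2])[CH:7]=[O:6]`. C9-C4 forms and O6-C2 breaks. C7-O6 rises to a double bond, which turns C7 into an aldehyde carbon. C2-C3 rises to a double bond as well, and the allyl unit now hangs on C9 through C4. C9-C7 drops to a single bond, and C3-C4 drops to a single bond. C9 ends up bearing four different groups: the propanoyl group, the aldehyde carbon, the allyl unit and a hydrogen.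

The fork here has nothing to do with which bonds change, since both paths make and break the same ones. The paths go by two names, chair and boat. These describe the ring of six reacting atoms at the transition state, where the ketone carbonyl is s-cis to the reacting C9-C7 double bond on both paths. The chair product `[CH2:2]=[CH:3][CH2:4][C@H:9]([CH:7]=[O:6])C(=O)CC` and the boat product `[CH2:2]=[CH:3][CH2:4][C@@H:9]([CH:7]=[O:6])C(=O)CC` have the same connectivity and are drawn with opposite configuration at C9. These are mirror images, and the hand drawn is arbitrary, since each path gives both from the achiral reactant.

The forecaster reasoned that the boat would lay the two partial pi systems eclipsed, one above the other. The forecaster expected close contact between C3 and C7 there, with the propanoyl group on C9 pressed toward the allyl fragment. In the chair the two fragments should be staggered, with the acyl group away from the allyl unit and the forming and breaking bonds well aligned. The forecaster thought that the conjugation of the acyl group would cancel between the two paths. The forecaster argued that the unsubstituted allyl unit would bring no penalty to the chair. The forecaster expected that the chair path would have the lower barrier. The forecaster guessed a size for the gap as well.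

Energies are given in electronic energy at ωB97M-V/def2-TZVP//B3LYP-D3(BJ)/def2-SVP in the gas phase, unless something else is named, and a barrier is counted from the reactant at its lowest located minimum. On the order of the two barriers, the blind forecast that the chair path would have the lower barrier holds: the barrier in electronic energy above the reactant at its lowest located minimum at ωB97M-V/def2-TZVP//B3LYP-D3(BJ)/def2-SVP in the gas phase on the chair path, 35.0 kcal/mol, is lower than that on the boat path, 38.3 kcal/mol. The blind forecast of 5.5 kcal/mol for the gap by which the chair path would lie below the other, both barriers taken in electronic energy above the reactant at its lowest located minimum at ωB97M-V/def2-TZVP//B3LYP-D3(BJ)/def2-SVP in the gas phase, came out 2.2 kcal/mol too large.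

Stated plainly from the calculation, the barrier in electronic energy above the reactant at its lowest located minimum at ωB97M-V/def2-TZVP//B3LYP-D3(BJ)/def2-SVP in the gas phase of the boat path lies 3.3 kcal/mol above that of the chair path. Of the two routes, the chair path is favoured over the boat path, of the paths computed.

Where do the two transition states part ways? Bond orders are Wiberg bond orders in the IAO basis and charges are IAO charges, at B3LYP-D3(BJ)/def2-SVP. Much is shared: the two paths are about the same in the share of its change in bond order that C9-C4 has made, the charge on C9, the charge on O6, the charge on C2 and the charge on C4, all at the transition state. The bond to look at is the one that breaks: the share of its change in bond order that O6-C2 has made at the chair transition state, 56%, is smaller than that at the boat transition state, 62%. Within each path, set the breaking bond beside the forming one: at the chair transition state, C9-C4 is less advanced than O6-C2, and O6-C2 is further along than C9-C4 at the boat transition state. As for where the saddle point sits on the way from reactant to product, the transition state is central in both paths.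

Turning to the two products, the reaction energy in electronic energy between the separate, relaxed molecules of the two sides at ωB97M-V/def2-TZVP//B3LYP-D3(BJ)/def2-SVP in the gas phase on the chair path, -12.3 kcal/mol, and that on the boat path, -12.3 kcal/mol, are about the same.

One last pair of barriers to keep in these notes: the barrier in electronic energy above the reactant at its lowest located minimum at B3LYP-D3(BJ)/def2-SVP in the gas phase on the boat path, 32.4 kcal/mol, is higher than that on the chair path, 30.7 kcal/mol.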